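In `C/[C:6](C1OCCO1)=[S+:5]\[O-:1].[CH:4]#[CH:3]>>C[C@:6]1(C2OCCO2)[S:5][O:1][CH:3]=[CH:4]1`, two bonds have to be made, C6-C4 and O1-C3, and none is broken outright, while C6-S5 drops to a single bond and the triple bond C4-C3 becomes a double bond. The sulfur-containing partner is a chain of three atoms: C6 carries a double bond to S5, S5 bears a positive formal charge and a single bond to O1, and O1 bears a negative formal charge. S5 and O1 carry no further substituent. On C6 sit a methyl group and a dioxolane ring, attached through the ring carbon that lies between the two ring oxygens. That ring carbon carries one hydrogen, and the two oxygens are linked to each other by two methylene groups. The other partner is ethyne, with one hydrogen on each of C4 and C3 and no further group. The product holds a new ring of five atoms. C6 is now a stereocentre with four single bonds, C3 and C4 are the two carbons of a double bond, and S5 and O1 are neutral, each with two single bonds.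

We have computed 30 reactions of this reaction's class ourselves and counted them into a card (the numbers of one class's reactions, counted together); as drawn, each of them is a 1,3-dipolar cycloaddition of a sulfine (a thiocarbonyl oxide) to an alkyne; these reactions all pair a thiocarbonyl S-oxide with ethyne or a disubstituted alkyne. The setting: electronic energy, ωB97M-V/def2-TZVP//B3LYP-D3(BJ)/def2-SVP, the gas phase; a barrier is measured from the separated molecules. 21.7 kcal/mol is the card's median barrier, and 15.3 kcal/mol to 24.7 kcal/mol holds eight of ten of its barriers. The card's test on itself: each member is left out in turn and given the median of the others; the mean absolute error is 3.0 kcal/mol, and 40% of the estimates lie within two kcal/mol. The other members' median gives this reaction 21.7 kcal/mol. Calculated, this reaction's barrier is 24.7 kcal/mol. Among the card's barriers this one lies at the upper edge of the span that holds eight of ten, within 0.1 kcal/mol of that end. The estimate missed by 3.0 kcal/mol, too low; that is about as large as the card's mean error of 3.0 kcal/mol. At the saddle point, eight of ten of the card's reactions show C6-C4 at 2.17 Å to 2.44 Å; estimate 2.29 Å, calculation 2.17 Å; eight of ten of the card's reactions show O1-C3 at 1.89 Å to 2.25 Å; estimate 2.15 Å, calculation 2.19 Å.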